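The question: what is the barrier of the step `C[C:7]1=[CH:4][S:3][C@H:6]1Oc1ccccc1>>C/[C:7]([CH:4]=[S:3])=[CH:6]\Oc1ccccc1`, and is that word one number or several?

C6, one end of the bond that breaks, carries a hydrogen and the phenoxy group. C7, its neighbour, carries the methyl group and is doubly bonded to C4, which carries a hydrogen and is bonded to S3. The reactant holds a four-membered ring of three carbons and one sulfur. Reading across the arrow, S3-C6 breaks and the ring opens. S3-C4 rises to a double bond, C7-C6 rises to a double bond, and C4-C7 drops to a single bond. The phenoxy group stays on C6 and the methyl group stays on C7. As drawn, from left to right, this step is a four-electron ring opening of a 2H-thiete.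

Three questions are open. How high does the saddle point stand above the reactant? How far does that figure move when the structures stay the same and the energy comes from another method? Where does the step end, measured from the reactant?

An answer needs a stated convention, and here energies are given in electronic energy at ωB97M-V/def2-TZVP//B3LYP-D3(BJ)/def2-SVP in the gas phase and a barrier is counted from the reactant at its lowest located minimum, unless something else is named. The step has a 16.2 kcal/mol barrier in electronic energy above the reactant at its lowest located minimum at ωB97M-V/def2-TZVP//B3LYP-D3(BJ)/def2-SVP in the gas phase.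

Now the second question. Keeping the structures of the saddle point and of the minima on both sides as B3LYP-D3(BJ)/def2-SVP gave them, the barrier in electronic energy above the reactant at its lowest located minimum in the gas phase is 9.5 kcal/mol at B3LYP-D3(BJ)/def2-SVP, 14.8 kcal/mol at M06-2X/6-311+G(d,p), 12.7 kcal/mol at PBE0-D3(BJ)/def2-SVP, 14.7 kcal/mol at ωB97X-D/6-311+G(d,p) and 16.2 kcal/mol at ωB97M-V/def2-TZVP. The reference for each shift is the level that supplied the geometries. Going from B3LYP-D3(BJ)/def2-SVP to M06-2X/6-311+G(d,p)//B3LYP-D3(BJ)/def2-SVP, in electronic energy in the gas phase, raises the barrier, counted from the reactant at its lowest located minimum, by 5.3 kcal/mol. Going from B3LYP-D3(BJ)/def2-SVP to PBE0-D3(BJ)/def2-SVP//B3LYP-D3(BJ)/def2-SVP, in electronic energy in the gas phase, raises the barrier, counted from the reactant at its lowest located minimum, by 3.2 kcal/mol. Going from B3LYP-D3(BJ)/def2-SVP to ωB97X-D/6-311+G(d,p)//B3LYP-D3(BJ)/def2-SVP, in electronic energy in the gas phase, raises the barrier, counted from the reactant at its lowest located minimum, by 5.2 kcal/mol.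

The remaining question is the end of the path, the open chain `C/[C:7]([CH:4]=[S:3])=[CH:6]\Oc1ccccc1`, with S3 doubly bonded to C4 and C7 doubly bonded to C6. The ring opening has a reaction energy of -7.3 kcal/mol in electronic energy between the minima at the two ends of the path at B3LYP-D3(BJ)/def2-SVP in the gas phase. The step shows a reaction energy of -2.0 kcal/mol in electronic energy between the minima at the two ends of the path at ωB97M-V/def2-TZVP//B3LYP-D3(BJ)/def2-SVP in the gas phase.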